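Let us start by reading the two molecules as they are drawn. The one partner is `[CH2:1]=[N+:2]=[N-:6]`, a chain of three atoms. At one end sits the methylene carbon C1, in the middle the nitrogen N2 with its formal positive charge, and at the other end the nitrogen N6 with its formal negative charge. The other partner is `COC(=O)[C:7]#[C:3]C(F)(F)F`, an alkyne with a different group on each of its two carbons. Which group sits where? C3 carries the trifluoromethyl group, and C7 carries the methyl ester group.

Now look at the product, `COC(=O)[C:7]1=[C:3](C(F)(F)F)[CH2:1][N:2]=[N:6]1`. It holds a ring made of C1, N2, N6, C7 and C3. Two bonds are new in the drawing: C1-C3 forms, and N6-C7 forms. The triple bond C3-C7 drops to a double bond. The bond C1-N2, drawn double in the starting chain, drops to a single bond. The methylene carbon ends up beside the carbon with the trifluoromethyl group, and the terminal nitrogen ends up beside the carbon with the ester group.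

That leaves you with questions which the drawings cannot settle. Where along the path does the transition state lie? How high is it? And do the two new bonds change together, or one after the other? We walk the path from the reactant end to the product end and take the answers as they come.

Two conventions are needed beforehand. For everything that follows, energies are given in electronic energy at B3LYP-D3(BJ)/def2-SVP in the gas phase, unless something else is named, and a barrier is counted from the complex of the two partners. As for how a bond is weighed, the bond orders are of Wiberg's kind, in the IAO basis.

What is there to look at near the top of the climb? Look at the two gaps that have to close, the one between the two carbons and the one between nitrogen and carbon, and read their lengths side by side. In the calculation, at 25% of the stretch of the path in which the bonds change the electronic energy at B3LYP-D3(BJ)/def2-SVP in the gas phase is 8.2 kcal/mol above the complex of the two partners, with C1-C3 at 2.23 Å (bond order 0.26), N6-C7 at 2.59 Å (0.13).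

Where, then, is the top itself? According to the computed path, the transition state lies at 30% of the stretch of the path in which the bonds change. How high is it? The optimised saddle point stands for a barrier in electronic energy above the complex of the two partners at B3LYP-D3(BJ)/def2-SVP in the gas phase that comes to 8.4 kcal/mol. A second treatment of the same geometries yields a barrier in electronic energy above the complex of the two partners at ωB97M-V/def2-TZVP//B3LYP-D3(BJ)/def2-SVP in the gas phase that comes to 9.7 kcal/mol.

Next, keep your eye on the same two gaps and go to the product end of the stretch. What you want to see there is the length at which each of the two new bonds stands, and where the energy has arrived. Here at 98% of the stretch of the path in which the bonds change the electronic energy at B3LYP-D3(BJ)/def2-SVP in the gas phase is 36.3 kcal/mol below the complex of the two partners, with C1-C3 at 1.52 Å (bond order 0.99), N6-C7 at 1.54 Å (1.00).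

One question is still open, the one about the sequence of the two new bonds. Do they change together or one after the other? The answer comes from following the bond orders over the whole stretch: along the path C1-C3 changes before N6-C7.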